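Which bonds change in `[CH2:2]=[N+:6]=[N-:1].C[C:8](C)=[N:3]C(F)(F)F>>C[C:8]1(C)[CH2:2][N:6]=[N:1][N:3]1C(F)(F)F`, and how far apart do two kinds of calculation put the barrier of this step?

The step drawn here, read from left to right, is a 1,3-dipolar cycloaddition of a diazo compound to an imine.

Two bonds have to be made, C2-C8 and N1-N3. C2-N6 drops to a single bond, and C8-N3 drops to a single bond as well. Both of those stay in place as single bonds, and nothing has to be broken outright. N6-N1 is drawn as a double bond on both sides of the arrow.

Now for the molecules that carry these atoms. The diazo compound `[CH2:2]=[N+:6]=[N-:1]` is diazomethane, uncharged overall. Its chain of three atoms runs from the methylene end, C2, which bears two hydrogens, through N6, with a formal positive charge, to the terminal N1, with a formal negative charge. The imine `C[C:8](C)=[N:3]C(F)(F)F` has a carbon, C8, that bears two methyl groups and no hydrogen, and a nitrogen, N3, that bears a trifluoromethyl group.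

The two ends of the diazo chain meet the two ends of the imine double bond: the carbon end C2 meets the carbon C8, and the terminal nitrogen N1 meets the nitrogen N3. At the saddle point the reacting atoms C2, C8, N3, N1 and N6 form a ring of five atoms.

The product `C[C:8]1(C)[CH2:2][N:6]=[N:1][N:3]1C(F)(F)F` is an uncharged ring of five atoms, closed by the new bonds C2-C8 and N1-N3, and the formal charges on N6 and N1 are gone. C8 now bears C2, N3 and its two methyl groups, and N3 bears C8, N1 and its trifluoromethyl group.

Barriers from the separated molecules, in electronic energy, in the gas phase, on geometries optimised at B3LYP-D3(BJ)/def2-SVP. At B3LYP-D3(BJ)/def2-SVP this step's barrier is 12.3 kcal/mol, at ωB97M-V/def2-TZVP 14.2 kcal/mol: a move by +1.9 kcal/mol. Its class, 54 steps computed alike, has a median of +3.2 kcal/mol for that change, with eight of ten from +2.0 kcal/mol to +4.2 kcal/mol: this step lies under the lower end of that span. In eight of ten or more of these steps the class's median, added to the barrier at B3LYP-D3(BJ)/def2-SVP, gave the barrier at ωB97M-V/def2-TZVP to within 1.2 kcal/mol: on a next step of the class computed alike allow for that much. For this step the sum did not come within the allowance: 15.5 kcal/mol, 1.3 kcal/mol from its barrier at ωB97M-V/def2-TZVP; without the median added the miss is 1.9 kcal/mol; this step is itself among the 54 steps counted.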